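Let us start with what sits where on the board. In `N#CC[N:6]=[N+:3]=[N-:5]` the chain of three nitrogens runs N6, N3, N5: N6 carries the cyanomethyl group, N3 stands in the middle, and N5 is the bare terminal nitrogen. In `C/[CH:2]=[CH:4]/[N+](=O)[O-]` each carbon of the double bond carries one group: C2 has the methyl group and C4 has the nitro group.

The two ends of the azide can meet the two ends of the alkene in two ways, and that is our fork. In one way N6 goes to C4 and N5 goes to C2, the nitro-bearing carbon at substituted nitrogen path: `N#CC[N:6]=[N+:3]=[N-:5].C/[CH:2]=[CH:4]/[N+](=O)[O-]>>C[C@H:2]1[N:5]=[N:3][N:6](CC#N)[C@@H:4]1[N+](=O)[O-]`. In the other way N6 goes to C2 and N5 goes to C4, the nitro-bearing carbon at terminal nitrogen path: `N#CC[N:6]=[N+:3]=[N-:5].C/[CH:2]=[CH:4]/[N+](=O)[O-]>>C[C@H:2]1[N:6](CC#N)[N:3]=[N:5][C@@H:4]1[N+](=O)[O-]`. Either way two bonds form and C2-C4 drops to a single bond. N6-N3 drops to a single bond as well. At the transition state of either path the reacting atoms N6, N3, N5, C2 and C4 form a ring of five atoms. What changes between the two paths is which carbon ends up beside N6: the methyl-bearing C2 on one, the nitro-bearing C4 on the other.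

What would one expect from the structures alone? The forecaster reasoned that the filled orbital of the azide meeting the empty orbital of the alkene would be the dominant interaction. It reasoned, mistakenly, that the filled orbital would have its nucleophilic, large end on N5; in an azide that end is the substituted nitrogen, here N6. The forecaster thought that the nitro group would put the largest lobe of the empty orbital on the remote carbon C2. From its mistaken premise about the azide, the forecaster expected that the best match would pair N5 with C2 and N6 with C4. On the same premise, it thought that the rival pairing would run against the polarization. The forecaster expected that the nitro-bearing carbon at substituted nitrogen path would have the lower barrier, and it guessed a definite size for the gap.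

Unless something else is named, an energy here is an electronic energy at ωB97M-V/def2-TZVP on geometries from B3LYP-D3(BJ)/def2-SVP in the gas phase, and a barrier is counted from the separated molecules. The blind forecast that the nitro-bearing carbon at substituted nitrogen path would have the lower barrier does not hold: the barrier in electronic energy above the separated molecules at ωB97M-V/def2-TZVP//B3LYP-D3(BJ)/def2-SVP in the gas phase on the nitro-bearing carbon at terminal nitrogen path, 16.8 kcal/mol, is lower than that on the nitro-bearing carbon at substituted nitrogen path, 18.7 kcal/mol. On the size of the gap, the blind forecast of 3.0 kcal/mol for the gap by which the nitro-bearing carbon at substituted nitrogen path would lie below the other, both barriers taken in electronic energy above the separated molecules at ωB97M-V/def2-TZVP//B3LYP-D3(BJ)/def2-SVP in the gas phase, came out 4.9 kcal/mol too large.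

We now draw each saddle point on the board and write the two new bonds beside it. N6-C2 at the transition state of the nitro-bearing carbon at terminal nitrogen path, 2.02 Å, is shorter than N5-C4, 2.22 Å. On the neighbouring drawing, N5-C2 at the transition state of the nitro-bearing carbon at substituted nitrogen path, 2.03 Å, is shorter than N6-C4, 2.12 Å.

With both saddle points drawn, we can set one against the other. The barrier in electronic energy above the separated molecules at ωB97M-V/def2-TZVP//B3LYP-D3(BJ)/def2-SVP in the gas phase of the nitro-bearing carbon at substituted nitrogen path lies 1.9 kcal/mol above that of the nitro-bearing carbon at terminal nitrogen path. The nitro-bearing carbon at terminal nitrogen path is favoured over the nitro-bearing carbon at substituted nitrogen path, of the paths computed.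

What else do the two saddle points tell us? To talk about how far each bond has come we need a scale, and by bond order is meant the Wiberg bond order in the IAO basis, at B3LYP-D3(BJ)/def2-SVP. On the question of where each saddle point sits along its path, the transition state is early in both paths. How do the two paths compare in progress and in balance between the forming bonds? The two paths are about the same in the mean share of their change in bond order that the two forming bonds have made and the synchronicity, all at the transition state.

That leaves the ends of the two paths. Now the two products, each a ring of five atoms with three nitrogens and two carbons. In `C[C@@H:2]1[C@@H:4]([N+](=O)[O-])[N:5]=[N:3][N:6]1CC#N` the carbon beside N6 bears the methyl group, and in `C[C@H:2]1[N:5]=[N:3][N:6](CC#N)[C@@H:4]1[N+](=O)[O-]` the carbon beside N6 bears the nitro group. As for their energies, the reaction energy in electronic energy between the separate, relaxed molecules of the two sides at ωB97M-V/def2-TZVP//B3LYP-D3(BJ)/def2-SVP in the gas phase on the nitro-bearing carbon at terminal nitrogen path, -28.9 kcal/mol, is higher than that on the nitro-bearing carbon at substituted nitrogen path, -33.3 kcal/mol.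

The last line on the board holds a second pair of barriers, where the barrier in electronic energy above the separated molecules at B3LYP-D3(BJ)/def2-SVP in the gas phase on the nitro-bearing carbon at terminal nitrogen path, 11.5 kcal/mol, and that on the nitro-bearing carbon at substituted nitrogen path, 12.4 kcal/mol, are about the same.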